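The bonds that have to be made and broken carry their atom labels in the reaction as drawn, `CC(=O)[C:7]#[N+:2][O-:1].CC(C)N(C)[C:9]#[N:6]>>CC(=O)[c:7]1[n:2][o:1][c:9](N(C)C(C)C)[n:6]1`. As drawn, from left to right, this step is a 1,3-dipolar cycloaddition of a nitrile oxide to a nitrile. Two bonds form, C7-N6 and O1-C9, and every atom of both reactants stays in the product. One reactant is a nitrile oxide: a chain of three atoms, C7, N2 and O1, with a triple bond C7-N2, a formal positive charge on N2 and a formal negative charge on O1. C7 carries an acetyl group, whose carbonyl carbon is bonded directly to it. The other reactant is a cyanamide: C9 is triply bonded to N6 and singly bonded to an amine nitrogen, and that nitrogen carries a methyl group and an isopropyl group. The carbon end of the nitrile oxide, C7, is joined in the drawing to the terminal nitrogen N6. Its oxygen end, O1, is joined to C9, the carbon that bears the amine nitrogen. At the saddle point the reacting atoms O1, N2, C7, N6 and C9 form a ring of five atoms. The triple bonds C7-N2 and N6-C9 each give way to a ring bond of the product. The bond between N2 and O1 stands on both sides of the drawing. The acetyl, methyl and isopropyl groups have no bond on the list of changes. The product is an oxadiazole: its new five-membered ring has no formal charge on N2 or O1, with the acetyl group on C7 and the amine nitrogen on C9. Both barriers are electronic energies in the gas phase, counted from the separated molecules, on geometries from B3LYP-D3(BJ)/def2-SVP. This step's barrier is 12.9 kcal/mol at M06-2X/def2-TZVP and 10.3 kcal/mol at ωB97M-V/def2-TZVP: it moves by -2.6 kcal/mol. Of its class 32 steps are computed alike: for them that move has a median of -2.9 kcal/mol, and eight of ten lie between -3.2 kcal/mol and -2.4 kcal/mol: this step lies inside that span. The barrier at M06-2X/def2-TZVP with the class's median added came within 0.5 kcal/mol of the barrier at ωB97M-V/def2-TZVP in eight of ten or more of these steps: allow for as much on a next step of the class. For this step too the sum came within the allowance: 10.0 kcal/mol, 0.3 kcal/mol from its barrier at ωB97M-V/def2-TZVP; without the median added the miss is 2.6 kcal/mol; this step is one of the 32 steps counted.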